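Question: in the step `[H]/[N:7]=[C:3]1\CC1C.N[CH:5]=O>>CC1C[CH:3]1[NH:7][C:5](N)=O`, which bonds change, and what barrier does the calculation give for it?

C3-H5 and N7-C5 have to be made, C5-H5 has to be broken, and C3-N7 drops to a single bond. A carbon-hydrogen bond forms, a carbon-nitrogen bond forms, a carbon-hydrogen bond breaks and a carbon-nitrogen double bond becomes a single bond: this pattern the step shares with the other members of its class, steps that start from two molecules, all from a public data set, all recomputed alike. The sorting looks at the changing bonds and at which of them share an atom, at nothing beyond in the molecules; the members hold up to 9 non-hydrogen atoms.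

One reactant is an imine built on a three-membered carbon ring. C3 is a member of that ring, joined to a methylene carbon and to a ring carbon that bears a methyl group, and it carries the double bond to N7. N7 bears one hydrogen atom, and C3 bears none. The other reactant is formamide: C5 bears an amino group, a doubly bonded oxygen and H5, its one hydrogen atom. At the saddle point C3, N7, C5 and H5 form a ring of four atoms. The new N7-C5 bond joins the two molecules into one, a substituted urea. In it C3 bears the former H5, N7 and its two ring neighbours, N7 bears C3, C5 and a hydrogen atom, and C5 bears N7, the amino group and the oxygen.

Both barriers are electronic energies in the gas phase, counted from the separated molecules, on geometries from B3LYP-D3(BJ)/def2-SVP. 66.8 kcal/mol at B3LYP/def2-SVP, 61.7 kcal/mol at B3LYP-D3(BJ)/def2-SVP: this step's barrier moves by -5.1 kcal/mol between the two. Among the 32 steps of its class computed alike the median move is -4.7 kcal/mol; between -5.8 kcal/mol and -3.5 kcal/mol lie eight of ten: this step lies inside that span. For a next step of this class computed alike, add the class's median to its barrier at B3LYP/def2-SVP and allow 1.2 kcal/mol either way for the barrier at B3LYP-D3(BJ)/def2-SVP: eight of ten or more of the counted steps lay inside. Left as it stands, this step's 66.8 kcal/mol at B3LYP/def2-SVP lies 5.1 kcal/mol from its barrier at B3LYP-D3(BJ)/def2-SVP; once the median is added the distance is 0.4 kcal/mol (the sum: 62.1 kcal/mol): within the allowance. This step is itself among the 32 steps counted.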